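Let us start with what sits on the reacting atoms as drawn: `Cl[C:9]#[N+:2][O-:6].CSC1=CC(=O)[CH:4]=[CH:1]C1=O>>CSC1=CC(=O)[C@@H:4]2[C:9](Cl)=[N:2][O:6][C@@H:1]2C1=O`. C9 carries a chlorine and is bonded to N2, and N2 carries O6. C4 and C1 each carry one hydrogen, and each stands next to a carbonyl carbon of a six-membered ring. The methylthio group sits on the other carbon-carbon double bond of that ring. Two bonds form, C9-C4 and O6-C1, while C4-C1 drops to a single bond and C9-N2 drops from a triple to a double bond. The product has a new ring of five atoms.

The step drawn here, read from left to right, is a 1,3-dipolar cycloaddition of a nitrile oxide to an alkene.

From the structures one would expect the two flanking carbonyl groups to lower the empty pi orbital of the alkene. The forecaster reasoned that this should bring the barrier below that of a nitrile oxide adding to a plain alkene. It thought the chlorine on C9 would raise the barrier a little. The forecaster assumed that bringing the two pi systems together would carry a cost that kept the barrier from vanishing. The forecaster argued that trading two pi bonds for two sigma bonds should make the step run downhill.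

Now we need an energy, and we agree on the convention. Energies are given in electronic energy at ωB97M-V/def2-TZVP//B3LYP-D3(BJ)/def2-SVP in the gas phase and a barrier is counted from the separated molecules, unless something else is named. For the saddle point the calculation gives a barrier of 6.0 kcal/mol above the separated molecules, in electronic energy at ωB97M-V/def2-TZVP//B3LYP-D3(BJ)/def2-SVP in the gas phase. On this climb, the blind forecast of 11.0 kcal/mol for the barrier in electronic energy above the separated molecules at ωB97M-V/def2-TZVP//B3LYP-D3(BJ)/def2-SVP in the gas phase lies 5.0 kcal/mol over the calculated value.

Let us walk through the kinds of energy on the board. Next in line stands a barrier of 6.7 kcal/mol above the separated molecules, in electronic energy with zero-point energy at ωB97M-V/def2-TZVP//B3LYP-D3(BJ)/def2-SVP in the gas phase. We then write a barrier of 5.9 kcal/mol above the separated molecules, in enthalpy at ωB97M-V/def2-TZVP//B3LYP-D3(BJ)/def2-SVP in the gas phase. Free energy brings a barrier of 21.3 kcal/mol above the separated molecules, in free energy (harmonic, 1 atm) at ωB97M-V/def2-TZVP//B3LYP-D3(BJ)/def2-SVP in the gas phase.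

In the treatment of low modes after Grimme, each vibration's entropy lies between that of a harmonic oscillator and that of a free rotor, and the softer the vibration, the closer to the rotor, while zero-point energy and enthalpy stay harmonic. Treated that way, the saddle point carries a barrier of 20.3 kcal/mol above the separated molecules, in free energy (low modes after Grimme, 1 atm) at ωB97M-V/def2-TZVP//B3LYP-D3(BJ)/def2-SVP in the gas phase. Now we change the standard state and write a barrier of 19.4 kcal/mol above the separated molecules, in free energy (harmonic, 1 M) at ωB97M-V/def2-TZVP//B3LYP-D3(BJ)/def2-SVP in the gas phase. With both treatments in place we have a barrier of 18.4 kcal/mol above the separated molecules, in free energy (low modes after Grimme, 1 M) at ωB97M-V/def2-TZVP//B3LYP-D3(BJ)/def2-SVP in the gas phase.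

Every one of those climbs starts from the separated molecules. The minimum at the reactant end of the path is a starting point of its own. We move our zero there and find a barrier of 11.9 kcal/mol above the complex of the two partners, in electronic energy at ωB97M-V/def2-TZVP//B3LYP-D3(BJ)/def2-SVP in the gas phase. Its counterpart on the same zero is a barrier of 14.3 kcal/mol above the complex of the two partners, in free energy (harmonic, 1 atm) at ωB97M-V/def2-TZVP//B3LYP-D3(BJ)/def2-SVP in the gas phase.

Now we follow the step to where it leads. The path ends at a reaction energy of -45.2 kcal/mol between the minima at the two ends of the path, in electronic energy at ωB97M-V/def2-TZVP//B3LYP-D3(BJ)/def2-SVP in the gas phase. The geometry level gives a reaction energy of -35.5 kcal/mol between the minima at the two ends of the path, in electronic energy at B3LYP-D3(BJ)/def2-SVP in the gas phase. The calculation also has a reaction energy of -51.0 kcal/mol between the separate, relaxed molecules of the two sides, in electronic energy at ωB97M-V/def2-TZVP//B3LYP-D3(BJ)/def2-SVP in the gas phase. The blind forecast of -38.0 kcal/mol for the reaction energy in electronic energy between the separate, relaxed molecules of the two sides at ωB97M-V/def2-TZVP//B3LYP-D3(BJ)/def2-SVP in the gas phase lies 13.0 kcal/mol over the calculated value.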